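The forecaster in this case could see the drawn structures, the bonds that change, the level and the medium; the numbers of the calculation stayed hidden from it. What the structures leave open is how high the saddle point stands and how far each bond has moved when the system reaches it. The step as drawn is `CC(=O)OC[C:3](COC(C)=O)=[O+:5][O-:8].C[OH:7]>>CC(=O)OC[C:3](COC(C)=O)([O:5][OH:8])[O:7]C`.

The step drawn here, read from left to right, is a gas-phase addition of the O-H bond of a single water or alcohol molecule across a carbonyl oxide.

Partner A is `CC(=O)OC[C:3](COC(C)=O)=[O+:5][O-:8]`, which bears C3, O5 and O8, and partner B is `C[OH:7]`, which bears H7 and O7. In partner A, C3 bears two methylene groups, each carrying an acetate ester. C3 is double-bonded to O5, which carries a positive formal charge and is joined to O8, with a negative formal charge. C3-O7 forms, O8-H7 forms and O7-H7 breaks, which leaves C3 with a methoxy group and a hydroperoxy group.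

The forecaster pictured O7 attacking C3 and H7 moving over to O8. It reasoned that the ester groups would make C3 more electrophilic and ease the approach of O7. It expected the two substituents to hinder that approach slightly, which would keep the forming carbon-oxygen distance a little longer than in a very small carbonyl oxide. The forecaster thought methanol a better nucleophile than water and expected the carbon-oxygen bond to be the more advanced of the two forming bonds. The forecaster reasoned that the proton should become acidic enough to move only when O7 had begun to bond to C3; it expected the proton transfer to trail that attack and to be clearly under way all the same. The forecaster judged the step strongly exothermic, so the transition state should lie on the early side. It expected the barrier above the complex to be raised somewhat by the two substituents on C3 and by the contact in the complex that would have to be given up.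

The calculation takes up these questions in turn: the energy of the step, the lengths of the changing bonds, the flow of charge and the progress of each bond. Turning to the energies, unless something else is named, an energy here is an electronic energy at ωB97M-V/def2-TZVP on geometries from B3LYP-D3(BJ)/def2-SVP in the gas phase, and a barrier is counted from the complex of the two partners. The two ends of the path are separated by a reaction energy of -38.0 kcal/mol in electronic energy between the minima at the two ends of the path at ωB97M-V/def2-TZVP//B3LYP-D3(BJ)/def2-SVP in the gas phase. For the barrier itself, keeping the structures of the saddle point and of the minima on both sides as B3LYP-D3(BJ)/def2-SVP gave them, the barrier in electronic energy above the complex of the two partners in the gas phase is 6.6 kcal/mol at B3LYP-D3(BJ)/def2-SVP, 5.4 kcal/mol at M06-2X/6-311+G(d,p), 5.6 kcal/mol at M06-2X/def2-TZVP, 8.2 kcal/mol at ωB97X-D/6-311+G(d,p) and 5.3 kcal/mol at ωB97M-V/def2-TZVP. The blind forecast of 6.0 kcal/mol for the barrier in electronic energy above the complex of the two partners at ωB97M-V/def2-TZVP//B3LYP-D3(BJ)/def2-SVP in the gas phase came out 0.7 kcal/mol too high, which counts as a hit.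

The optimised saddle point has C3-O7 at 2.04 Å at the transition state, and the path ends with C3-O7 at 1.41 Å at the product end of the path. The blind forecast of 1.95 Å for C3-O7 at the transition state came out 0.09 Å too short, which counts as a hit. The moving proton stands with O8-H7 at 1.48 Å, and the path ends with O8-H7 at 0.98 Å at the product end of the path. The blind forecast of 1.35 Å for O8-H7 at the transition state came out 0.13 Å too short. The bond that breaks begins with O7-H7 at 0.98 Å at the reactant end of the path and reaches O7-H7 at 1.06 Å at the transition state.

For the electronic side of the step, charges are IAO charges and bond orders are Wiberg bond orders in the IAO basis, at B3LYP-D3(BJ)/def2-SVP. Between the partners, partner B has given up 0.07 e of charge at the transition state and partner A has taken up 0.07 e of charge at the transition state. On the orbital side, the gap from the HOMO of partner A to the LUMO of partner B at B3LYP-D3(BJ)/def2-SVP, 8.1 eV, is larger than the gap from the HOMO of partner B to the LUMO of partner A at B3LYP-D3(BJ)/def2-SVP, 4.8 eV. As for the cost of reaching the geometry of the saddle point, the electronic distortion energy of partner A at B3LYP-D3(BJ)/def2-SVP in the gas phase, 16.2 kcal/mol, is larger than that of partner B, 5.1 kcal/mol. The same structure has an electronic interaction energy of -30.4 kcal/mol between the two distorted partners at the transition state at B3LYP-D3(BJ)/def2-SVP in the gas phase.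

How far have the bonds come? The saddle point carries C3-O7 with a bond order of 0.31 at the transition state, O8-H7 with a bond order of 0.26 and O7-H7 with a bond order of 0.62. Beside them stands C3-O5 with a bond order of 1.37. C3-O7 has made 31% of its change in bond order. O8-H7 has made 21% of its change in bond order, and O7-H7 has made 20% of its change in bond order. Along the path O8-H7 and O7-H7 change together, and along the path the bonds change in one stage. On average the three forming and breaking bonds stand at 24% of their change in bond order at the transition state. The blind forecast that the transition state would be early holds: the saddle point is early.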